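`CO[B:1](OC)[CH2:8][C:6]#[CH:9].C[CH:7]=[O:5]>>CO[B:1](OC)[O:5][C@@H:7](C)[CH:9]=[C:6]=[CH2:8]`

`CO[B:1](OC)[CH2:8][C:6]#[CH:9].[CH2:7]=[O:5]>>CO[B:1](OC)[O:5][CH2:7][CH:9]=[C:6]=[CH2:8]`

The two reactions shown share their class: either one, taken from left to right as drawn, is a propargylboration of an aldehyde, in which the far end of the triple bond takes the carbonyl carbon over a ring of six.

Both left-hand sides hold the same boron compound: B1 carries two methoxy groups and the methylene carbon C8, and C8 is joined to C6, which is triple-bonded to the terminal carbon C9. Beside it stands an aldehyde, whose carbonyl joins C7 to O5: `C[CH:7]=[O:5]` in the methyl member, `[CH2:7]=[O:5]` in the hydrogen member. Each right-hand side is one molecule, in which B1 is bonded to O5, O5 to C7, and C7 to the allene chain of C9, C6 and C8. For both members, the right-hand side has two bonds that the left-hand side lacks, C9-C7 and B1-O5, and C8-B1 is gone. C9-C6, triple on the left, is a double bond on the right. C6-C8 rises to a double bond, and O5-C7 drops to a single bond. The one group that is changed sits on C7, an atom whose bonds change: a methyl group in the methyl member, a hydrogen in the hydrogen member. On the left-hand side it is bonded to the carbonyl carbon C7; on the right-hand side, to the same C7, now bonded to O5 and C9.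

Gas phase and electronic energy are common to the four reaction energies; reaction energies are ranked with their signs, the more negative being the lower, and not ranked at 1.0 kcal/mol or less apart; a reaction energy is, for both members, the difference between the separate, relaxed molecules of the two sides, left-hand side subtracted from right-hand side; structures are not part of the comparison: reactants and products are those optimised at B3LYP-D3(BJ)/def2-SVP for both levels.

The reaction energies at M06-2X/def2-TZVP are -45.7 kcal/mol (the methyl member) and -51.3 kcal/mol (the hydrogen member); the two differ by 5.6 kcal/mol, with the hydrogen member the lower.

At ωB97M-V/def2-TZVP, -43.6 kcal/mol is computed as the reaction energy of the methyl member, -48.8 kcal/mol as that of the hydrogen member: the hydrogen member is lower in reaction energy by 5.2 kcal/mol.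

On paper, the hydrogen member's reaction forwards and the methyl member's backwards add up to an exchange, whose energy is the hydrogen member's reaction energy less the methyl member's.

As the level changes, the methyl member's reaction energy shifts by +2.1 kcal/mol, the hydrogen member's by +2.5 kcal/mol; the difference between the two changes by 0.4 kcal/mol, from -5.6 kcal/mol to -5.2 kcal/mol.

From 41 reactions of this class 37 pairs were formed and counted: by size, reaction energies shift by 1.7 kcal/mol in the median and differences change by 0.5 kcal/mol; eight in ten differences change by no more than 0.7 kcal/mol; a lower member can be named at M06-2X/def2-TZVP in 30 pairs: at ωB97M-V/def2-TZVP the same member is lower in 25, the other in none, and the call is too close in 5; this pair was itself counted for the class.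

Given a further pair from this class, no correction is applied: the difference at M06-2X/def2-TZVP is taken over at ωB97M-V/def2-TZVP, and eight times out of ten that misses by 0.7 kcal/mol or less; the lower member stays the lower in 25 of 30 pairs that can be ranked; a difference changes by 0.5 kcal/mol in the median, a reaction energy on its own shifts by 1.7 kcal/mol: at least twice as much; the accuracy of either level is not what these counts test.

This pair's own difference changes by 0.4 kcal/mol between the two settings, within the rule's 0.7 kcal/mol; and the hydrogen member keeps the lower reaction energy from M06-2X/def2-TZVP to ωB97M-V/def2-TZVP.

How often such an estimate holds was counted on some computed cases of the class; for further cases it may hold less often.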